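`C[Si](C)(C)[C:7]1=[CH:10][C@@H:2]2[O:8][C:6](=O)[C@H:11]1[CH:1]=[C:9]2C(F)F`

In the bicyclic reactant a trimethylsilyl group sits on C7, next to the bridgehead C11, and a difluoromethyl group sits on C9, next to the bridgehead C2; the step as drawn is `C[Si](C)(C)[C:7]1=[CH:10][C@@H:2]2[O:8][C:6](=O)[C@H:11]1[CH:1]=[C:9]2C(F)F>>C[Si](C)(C)[c:7]1[cH:10][cH:2][c:9](C(F)F)[cH:1][cH:11]1.O=[C:6]=[O:8]`. The step drawn here, read from left to right, is a retro-Diels-Alder loss of carbon dioxide from the bicyclic adduct of a 2-pyrone and an alkyne. The reactant has C2 and C11 as its bridgeheads, each carrying one hydrogen, and three bridges of two atoms run between them: the C7 and C10 bridge, the C1 and C9 bridge, and the ester bridge of C6 and O8, with a carbonyl oxygen on C6. Two molecules stand on the product side. One is a benzene ring built from C7, C10, C2, C9, C1 and C11, with its two substituents para to each other on C7 and C9. The other is carbon dioxide, made up of C6, O8 and the carbonyl oxygen of the ester bridge. Two bonds break: C11-C6 at one bridgehead and C2-O8 at the other. No bond forms between atoms that stand apart in the reactant; what is new on the product side lies in bonds already present. C11-C7, C11-C1, C10-C2 and C2-C9, single in the reactant, gain double-bond character in the benzene ring. C7-C10 and C1-C9, drawn double in the reactant, are ring bonds of the benzene on the product side. O8-C6 rises to a double bond in carbon dioxide. The two reaction energies told here are taken between the separate, relaxed molecules of the two sides, as the product side's energy less the reactant side's; the geometries, the harmonic frequencies and the energies all come from one level, B3LYP-D3(BJ)/def2-SVP in the gas phase; throughout this class one molecule becomes two; free energies are for ideal gases at 298.15 K, each species at 1 atm. For this step the calculation gives a reaction energy of -43.9 kcal/mol in electronic energy and of -57.8 kcal/mol in free energy: its correction is -13.9 kcal/mol. One molecule ends as two, so vibration has turned into free motion: the entropy term alone comes to -12.7 kcal/mol; the remaining -1.2 kcal/mol of the correction comes from zero-point energy and thermal enthalpy. Over 8,144 computed steps of every class in which one molecule becomes two (up to 24 non-hydrogen atoms), -15.1 kcal/mol is the median correction, and from -17.1 kcal/mol to -13.3 kcal/mol lie four in five; without a class to go by, the estimate is the electronic reaction energy less 15.1 kcal/mol, give or take 2.0 kcal/mol. The margin is too narrow for some kinds of splitting, though, which take off about 18 kcal/mol. Counting this class alone, 367 steps give a median correction of -13.5 kcal/mol, four in five between -14.4 kcal/mol and -12.9 kcal/mol; this step lies inside that range. On a further step of the class the estimate of the reaction energy in free energy is its electronic reaction energy less 13.5 kcal/mol, give or take 0.9 kcal/mol (how far that range reaches from its median); what the margin covers is the correction's spread, not the error of a reaction energy. This step by the coarser rule: -59.0 kcal/mol, against -57.8 kcal/mol from the calculation, a gap of 1.2 kcal/mol, inside that rule's margin of 2.0 kcal/mol. The class's rule yields -43.9 kcal/mol less 13.5 kcal/mol, that is -57.4 kcal/mol, and leaves 0.4 kcal/mol to the computed -57.8 kcal/mol: inside the class's margin of 0.9 kcal/mol; of the two the class's rule lands nearer.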